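`O=[c:9]1[o:8][c:4](-c2ccc(C(F)F)cc2)[n:1][s:6]1`

Read off the drawing, the reactant has two groups on its ring carbons: C4 bears a benzene ring, and C9 bears a carbonyl oxygen outside the ring. The reaction as drawn is `O=[c:9]1[o:8][c:4](-c2ccc(C(F)F)cc2)[n:1][s:6]1>>O=[C:9]=[O:8].FC(F)c1ccc([C:4]#[N+:1][S-:6])cc1`. The benzene ring carries a difluoromethyl group at the position opposite its link to C4. The remaining ring atoms, O8, N1 and S6, carry no substituent.

Which atoms make up the ring of `O=[c:9]1[o:8][c:4](-c2ccc(C(F)F)cc2)[n:1][s:6]1`? There are five, and they can be followed round the drawing. C9 is joined to O8, O8 to C4, C4 to N1, N1 to S6, and S6 back to C9. The carbonyl carbon C9 therefore stands between an oxygen and a sulfur, and the aryl-bearing carbon C4 stands between that same oxygen and the nitrogen. Sulfur and nitrogen are bonded to each other.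

The step drawn here, read from left to right, is a loss of carbon dioxide from a 1,3,4-oxathiazol-2-one to a nitrile sulfide.

Which bonds break? Two do, and both are ring bonds: C4-O8 and S6-C9. No new bond forms between atoms that were apart in the reactant. The bond S6-N1 stands in the reactant and in the product alike. The ring opens at two places, and one molecule gives two.

What becomes of the pieces of the ring? C9 leaves with O8 and with the carbonyl oxygen. C9-O8 rises to a double bond, and the small product is `O=C=O`. The atoms C4, N1 and S6 stay joined as an open chain in `FC(F)c1ccc([C:4]#[N+:1][S-:6])cc1`. C4-N1 rises to the triple bond drawn in that product, which bears a formal positive charge on N1 and a formal negative charge on S6. The benzene ring stays on C4, and the difluoromethyl group stays on the benzene ring.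

How far have C4-O8 and S6-C9 come at the saddle point of this step, and where does that place it among the steps of its class?

How far a bond has come means the share that it has made of its change in Wiberg bond order between the path's two ends; energies are electronic, at B3LYP-D3(BJ)/def2-SVP, in the gas phase, counted from the minimum at the reactant end of the path. 34.3 kcal/mol is the barrier, +8.6 kcal/mol the reaction energy. At the saddle point C4-O8 measures 2.04 Å (bond order 0.27) and S6-C9 measures 2.21 Å (bond order 0.51).

62%: so far, on the mean, the two breaking bonds have come at the saddle point; over 201 steps of the class, computed alike, the median is 62%, and the middle eight tenths run from 61% to 63%: this step lies at that median. Up to a reaction energy of +8.4 kcal/mol, their median, these steps make up the less uphill half, with saddle points at a median of 62%; the other half at 62%: within a point of each other: in this class the two halves do not part; this step is of the more uphill half. Beside two other classes computed alike, from the most downhill on, each with its median reaction energy and the median of how far the bonds have come at its saddle points: 69 steps of the kind a 1,3-dipolar cycloaddition of a nitrile ylide to an alkyne: -89.7 kcal/mol, 17%; 195 steps of the kind a rearrangement of an isocyanide to a nitrile: -19.3 kcal/mol, 61%; this step's own class, 201 steps: +8.4 kcal/mol, 62%.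

In 100 of every 100 steps of this step's class the bond that stands in C4-O8's place is further along at the saddle point than the one in S6-C9's, in 0 the other way round; in 0 the two are level or no call can be made; in this step C4-O8 is the further along. A next step of this step's class has one point to allow for around the class's median: eight of ten or more of its steps keep within that. On the same geometries the more reliable ωB97M-V/def2-TZVP gives this step a barrier of 42.2 kcal/mol and a reaction energy of +17.8 kcal/mol. At ωB97M-V/def2-TZVP the median reaction energy for this step's class would be about +17 kcal/mol in place of +8.4 kcal/mol.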